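`N#Cc1cccc(/[CH:7]=[CH:3]/[CH2:6][B:8]2OCCO2)c1`

The bonds that have to be made and broken run between the labelled atoms B8, C7 and C6 of this reaction: `N#Cc1cccc(/[CH:7]=[CH:3]/[CH2:6][B:8]2OCCO2)c1>>N#Cc1cccc([C@@H:7]([CH:3]=[CH2:6])[B:8]2OCCO2)c1`. The step drawn here, read from left to right, is a 1,3-borotropic shift of an allylboron compound. What are you looking at on the left? Follow the three-carbon chain C7, C3, C6. C6 is a methylene carbon: it bears two hydrogens, the boron B8 and C3. C3 bears one hydrogen and is joined to C7 by a double bond, drawn trans. C7 bears one hydrogen and a benzene ring, and that ring carries a cyano group meta to C7. Notice that C7 has no bond to boron on this side. And what does the boron carry? B8 is part of a five-membered ring of boron, two oxygens and two carbons, a cyclic boronic ester, and besides its two oxygens it has one carbon neighbour, C6.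

Now take the changes. B8-C7 forms, a new bond from boron to the carbon that bears the benzene ring. B8-C6 breaks. C6-C3 rises to a double bond, and C3-C7 drops to a single bond. C3 holds no bond to boron on either side. What do you get on the right? A terminal vinyl group, and at C7 a new stereocentre, drawn as one enantiomer, with hydrogen, the benzene ring, B8 and C3 around it. The five-membered ring at boron, the benzene ring and the cyano group are drawn alike on both sides.

Electronic energies in the gas phase, barriers from the reactant at its lowest located minimum; both levels on geometries from B3LYP-D3(BJ)/def2-SVP. At B3LYP/def2-SVP this step's barrier is 44.4 kcal/mol, at B3LYP-D3(BJ)/def2-SVP 41.8 kcal/mol: a move by -2.6 kcal/mol. Over 49 steps of the class, computed alike, that change has a median of -2.5 kcal/mol; its middle eight tenths run from -3.0 kcal/mol to -1.6 kcal/mol: this step lies inside that span. In eight of ten or more of these steps the class's median, added to the barrier at B3LYP/def2-SVP, gave the barrier at B3LYP-D3(BJ)/def2-SVP to within 0.9 kcal/mol: on a next step of the class computed alike allow for that much. On this step itself 44.4 kcal/mol with the median added gives 41.9 kcal/mol, 0.1 kcal/mol from the 41.8 kcal/mol at B3LYP-D3(BJ)/def2-SVP: within that allowance; taken as it is, the barrier at B3LYP/def2-SVP misses that at B3LYP-D3(BJ)/def2-SVP by 2.6 kcal/mol; this step is itself among the 49 steps counted.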